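What do you see on the reacting atoms of `O=[C:4]1[CH2:6]/[C:1](=C\c2ccccn2)[O:3]1`? C4 carries a carbonyl oxygen, C6 bears two hydrogens and no other group, and C1 carries an exocyclic double bond to a methine carbon. That methine carbon bears a pyridine ring, attached through the ring carbon next to the nitrogen. The reaction as drawn is `O=[C:4]1[CH2:6]/[C:1](=C\c2ccccn2)[O:3]1>>O=[C:4]=[O:3].C(c1ccccn1)=[C:1]=[CH2:6]`. The step drawn here, read from left to right, is a loss of carbon dioxide from a 4-alkylidene beta-lactone to an allene.

Now count the ring of the reactant: C4, C6, C1 and O3 make four ring atoms. O3 links C1 to C4, and the methylene carbon C6 links them on the other side. Which bonds go? C6-C4 breaks and O3-C1 breaks, and these two bonds stand opposite each other in the ring. What is new? C4-O3 rises to a double bond, and C4 now bears two double-bonded oxygens in carbon dioxide, `O=C=O`. C6-C1 rises to a double bond, and C1 now stands between two double bonds in `[CH2:6]=[C:1]=Cc1ccccn1`, one to the methylene carbon C6 and one to the carbon that carries the pyridine ring.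

In this class one molecule passes through the saddle point; its barriers here are measured from the reactant at its lowest located minimum, at B3LYP-D3(BJ)/def2-SVP, on that level's own geometries and harmonic frequencies, the gas ideal at 1 atm, 298.15 K. The Gibbs free energy of activation is the electronic barrier plus the changes in zero-point energy and thermal enthalpy, plus the entropy term, which is minus the temperature times the change in entropy. A correction of -4.4 kcal/mol leads from this step's barrier of 51.8 kcal/mol in electronic energy to 47.4 kcal/mol in free energy. A lone molecule gives up neither its translation nor much of its rotation on the way up, so the entropy term stays small: -1.8 kcal/mol. Among 60 steps of this class the correction runs from -4.5 kcal/mol to -3.1 kcal/mol in four cases of five, with -3.9 kcal/mol as its median; the step told here lies inside that range. A margin of 0.8 kcal/mol around the electronic barrier less 3.9 kcal/mol took in at least four in five of these steps: keep it for a further step. On this step the rule predicts 47.9 kcal/mol, the calculation finds 47.4 kcal/mol, 0.5 kcal/mol away, inside the margin.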